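`C[Se@@:2]([CH2:1][C:4](c1ncco1)=[CH2:5])=[O:8]>>C[Se:2][O:8][CH2:5][C:4](c1ncco1)=[CH2:1]`

`C[Se@@:2]([CH2:1][C:4](c1ccncc1)=[CH2:5])=[O:8]>>C[Se:2][O:8][CH2:5][C:4](c1ccncc1)=[CH2:1]`

The pair shown is made of two reactions of a single class: each time, from left to right as drawn, a [2,3]-sigmatropic rearrangement of an allylic sulfoxide or selenoxide (the Mislow-Evans type).

The oxazol-2-yl member and the 4-pyridyl member share the same reacting atoms: a chain of three carbons, C1, C4 and C5, and a selenium atom, Se2, that carries a methyl group and the oxygen O8. On the left-hand side of each reaction stands a selenoxide: Se2 is bonded to C1 and doubly bonded to O8, and C5 is the terminal methylene of a double bond to C4. On the right-hand side stands a single molecule in which the chain reaches selenium through oxygen, and C1 is now the terminal methylene. The new bond is C5-O8, and C1-Se2 is gone. C4-C1 rises to a double bond, C5-C4 drops to a single bond, and Se2-O8 drops to a single bond.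

The one group that is changed stands on C4, on both sides: an oxazol-2-yl ring, bonded through the carbon between its nitrogen and oxygen, or a 4-pyridyl ring, bonded through the carbon opposite its nitrogen. This places it on an atom whose bonds to C1 and C5 change. On the left-hand side Se2 lies two bonds from C4; on the right-hand side O8 does.

The reaction energies compared are electronic ones, from the single level B3LYP-D3(BJ)/def2-SVP; a difference of 1.0 kcal/mol or less is too close to call; above that, the lower reaction energy is the more negative or less positive one; structures are not part of the comparison: reactants and products are the gas-phase ones in both media; one definition serves both members: right-hand side less left-hand side, taken between the reactant and the product, each at its lowest located minimum.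

For the reaction energy in the gas phase the calculation returns -16.6 kcal/mol for the oxazol-2-yl member and -18.1 kcal/mol for the 4-pyridyl member; the 4-pyridyl member's reaction energy is the lower of the two, by 1.5 kcal/mol.

In a conductor-like polarizable continuum model of toluene, -14.3 kcal/mol is computed as the reaction energy of the oxazol-2-yl member, -15.6 kcal/mol as that of the 4-pyridyl member; the two differ by 1.3 kcal/mol, with the 4-pyridyl member the lower.

The 4-pyridyl member's reaction energy less the oxazol-2-yl member's equals the energy of an exchange on paper, in which the 4-pyridyl member's reaction runs forwards and the oxazol-2-yl member's backwards.

From the gas phase to the conductor-like model of toluene, +2.3 kcal/mol is the shift of the oxazol-2-yl member's reaction energy and +2.5 kcal/mol that of the 4-pyridyl member's; the difference reads -1.5 kcal/mol in the gas phase and -1.3 kcal/mol in the conductor-like model of toluene and so changes by 0.2 kcal/mol.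

For 66 counted pairs from 59 reactions of the class, a pair's difference changes by a median of 0.2 kcal/mol, against 2.4 kcal/mol for a reaction energy alone, both as sizes; in eight pairs out of ten the change is 0.5 kcal/mol or less; ranking is possible in the gas phase for 39 pairs: in the conductor-like model of toluene the ranking comes out the same in 29, opposite in none, too close to call in 10; this pair is one of the pairs counted for the class.

For a pair of the class that was not counted, the difference in the gas phase is kept as the estimate in the conductor-like model of toluene, with 0.5 kcal/mol either way covering eight cases out of ten; the ranking is kept in 29 of 39 ranked pairs; a difference changes by 0.2 kcal/mol in the median, a reaction energy on its own shifts by 2.4 kcal/mol: at least twice as much; whether the continuum model is right in itself, these counts do not say.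

The rule, applied to this pair, misses by 0.2 kcal/mol, within the 0.5 kcal/mol allowed; the 4-pyridyl member stays the lower member, in the gas phase and in the conductor-like model of toluene.

How often such an estimate holds was counted on some computed cases of the class; for further cases it may hold less often.

The gas-phase reaction energies are better taken from ωB97M-V/def2-TZVP, which on the same geometries gives -12.0 kcal/mol for the oxazol-2-yl member and -14.1 kcal/mol for the 4-pyridyl member.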